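Two new bonds have to be made, and the labels in `CC[N-:5]/[N+:2](C)=[N:4]/C.C[CH:1]=[CH2:7]>>CC[N:5]1[N:2](C)[N:4](C)[CH2:7][C@@H:1]1C` name them: N4-C7 and N5-C1. C1 is the alkene carbon that carries the methyl group, and C7 is the bare methylene end. N5 carries the ethyl group and the negative charge, N2 in the middle carries a methyl group and the positive charge, and N4 carries the other methyl group. C7-C1 drops to a single bond, and N4-N2 drops to a single bond as well. In the drawn product the formal charges are gone, and N5, N2, N4, C7 and C1 make up a ring.

As drawn, from left to right, this step is a 1,3-dipolar cycloaddition of an azimine to an alkene.

In the calculation, the reacting atoms form a ring of five atoms at the saddle point, and its shape is exo. That saddle point and the minima on both sides were optimised at B3LYP-D3(BJ)/def2-SVP, and each other level here is a single point on that same set of structures. Anyone planning this reaction wants to ask two things. How high is the barrier, and how far does that number shift once the level changes?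

Unless something else is named, barriers are counted from the separated molecules and given in electronic energy, in the gas phase, at B3LYP-D3(BJ)/def2-SVP. For the level of the geometry, the calculation arrives at a 15.9 kcal/mol barrier in electronic energy above the separated molecules at B3LYP-D3(BJ)/def2-SVP in the gas phase. The same step closes with a reaction energy of -33.5 kcal/mol in electronic energy between the separate, relaxed molecules of the two sides at B3LYP-D3(BJ)/def2-SVP in the gas phase.

Now keep the structures and change the level, starting with the other basis set. This single point puts the step at a 24.9 kcal/mol barrier in electronic energy above the separated molecules at B3LYP/6-31G(d)//B3LYP-D3(BJ)/def2-SVP in the gas phase. Its closing figure is a reaction energy of -24.8 kcal/mol in electronic energy between the separate, relaxed molecules of the two sides at B3LYP/6-31G(d)//B3LYP-D3(BJ)/def2-SVP in the gas phase. How far apart do the two barriers lie? In electronic energy in the gas phase, the change from B3LYP-D3(BJ)/def2-SVP to B3LYP/6-31G(d)//B3LYP-D3(BJ)/def2-SVP raises the barrier, counted from the separated molecules, by 9.0 kcal/mol.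

One functional remains, PBE0-D3(BJ)/def2-SVP, on the def2-SVP basis of the geometry's own level. Here the calculation arrives at a 14.9 kcal/mol barrier in electronic energy above the separated molecules at PBE0-D3(BJ)/def2-SVP//B3LYP-D3(BJ)/def2-SVP in the gas phase. The step closes with a reaction energy of -41.0 kcal/mol in electronic energy between the separate, relaxed molecules of the two sides at PBE0-D3(BJ)/def2-SVP//B3LYP-D3(BJ)/def2-SVP in the gas phase. And the gap for this barrier? In electronic energy in the gas phase, the change from B3LYP-D3(BJ)/def2-SVP to PBE0-D3(BJ)/def2-SVP//B3LYP-D3(BJ)/def2-SVP moves the barrier, counted from the separated molecules, by 1.0 kcal/mol: the two values count as about the same.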